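A forecaster working blind saw the structures of this step, the bonds that change, the level of theory, the medium and what was asked; it saw no number of the calculation. The step as drawn is `Cc1cccc([C:5]#[N+:9][S-:8])c1.OC[C:3]#[CH:4]>>Cc1cccc(-[c:5]2[n:9][s:8][c:3](CO)[cH:4]2)c1`. As drawn, from left to right, this step is a 1,3-dipolar cycloaddition of a nitrile sulfide to an alkyne. Partner A is `Cc1cccc([C:5]#[N+:9][S-:8])c1`, which bears C5, S8 and N9, and partner B is `[CH:4]#[C:3]CO`, which bears C3 and C4. The two bonds that form are C5-C4 and S8-C3. C5 bears the methylphenyl ring, C3 bears the hydroxymethyl group and C4 bears a hydrogen. The product is a five-membered ring with nitrogen and sulfur side by side.

The forecaster reasoned that the ring on C5 would stabilise the dipole by conjugation and so raise the barrier. The forecaster judged nitrile sulfides to be reactive and fragile dipoles, and it thought this would keep the barrier down. The forecaster expected the lost translations and rotations of the complex to lift the free-energy barrier over the electronic value. The forecaster reasoned that a dipole high in energy and a strongly exergonic ring closure should place the transition state early, with the new bonds still long. It argued that bonds to sulfur would be intrinsically long, so S8-C3 should stand considerably longer than C5-C4 at the saddle point.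

Three questions now go to the calculation: how high the barrier stands, how long the two contacts are, and how far the bonds have come. For the energies that come next, energies are given in free energy (harmonic, 1 M) at ωB97M-V/def2-TZVP//B3LYP-D3(BJ)/def2-SVP in the gas phase, unless something else is named, and a barrier is counted from the complex of the two partners. The calculation opens with a barrier in electronic energy above the separated molecules at B3LYP-D3(BJ)/def2-SVP in the gas phase that comes to 5.4 kcal/mol. The electronic climb divides into what it costs to distort each partner and what the distorted partners offer each other. The 12.9 kcal/mol of electronic energy to distort partner A, the 6.5 kcal/mol of electronic energy to distort partner B and the electronic interaction energy of -14.0 kcal/mol between them add up to the barrier of 5.4 kcal/mol in electronic energy above the separated molecules at B3LYP-D3(BJ)/def2-SVP in the gas phase. Of the two costs, the electronic distortion energy of partner A at B3LYP-D3(BJ)/def2-SVP in the gas phase, 12.9 kcal/mol, is larger than that of partner B, 6.5 kcal/mol. For the free energy, the step comes out with a barrier in free energy (harmonic, 1 M) above the complex of the two partners at ωB97M-V/def2-TZVP//B3LYP-D3(BJ)/def2-SVP in the gas phase that comes to 17.8 kcal/mol. The blind forecast of 17.0 kcal/mol for the barrier in free energy (harmonic, 1 M) above the complex of the two partners at ωB97M-V/def2-TZVP//B3LYP-D3(BJ)/def2-SVP in the gas phase lies 0.8 kcal/mol under the calculated value and counts as a hit. The whole step carries a reaction energy in free energy (harmonic, 1 M) between the minima at the two ends of the path at ωB97M-V/def2-TZVP//B3LYP-D3(BJ)/def2-SVP in the gas phase that comes to -73.5 kcal/mol.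

The geometry comes next. The optimised structure has C5-C4 at 2.27 Å at the transition state, against C5-C4 at 1.44 Å at the product end of the path. For this carbon-carbon contact, the blind forecast of 2.25 Å for C5-C4 at the transition state is 0.02 Å shorter than the calculated value and counts as a hit. The sulfur contact shows S8-C3 at 2.78 Å, against S8-C3 at 1.73 Å at the product end of the path. The blind forecast of 2.60 Å for S8-C3 at the transition state is 0.18 Å shorter than the calculated value.

How far have the bonds come? For this measure, charges are IAO charges and bond orders are Wiberg bond orders in the IAO basis, at B3LYP-D3(BJ)/def2-SVP. The bond order of C5-C4 at the transition state, 0.24, and that of S8-C3, 0.20, are about the same. Within the forming ring, C5-C4 has covered 20% of the way to its product bond order at the transition state, and S8-C3 has covered 17% of the way to its product bond order. The two forming bonds have made 18% of their change in bond order on average, with a synchronicity of 0.92 at the transition state. Among the bonds already present in the partners, the structure carries a C5-N9 bond order of 2.16 at the transition state beside a C4-C3 bond order of 2.61. Charge moves between the partners as well. Partner A has given up 0.04 e of charge at the transition state, and partner B has taken up 0.04 e of charge at the transition state. At the sulfur end, the calculation pairs S8 with a charge of -0.11 e at the reactant end of the path with S8 with a charge of 0.01 e at the transition state. Along the path the bonds change in one stage. As to the place of the saddle point on the path, the blind forecast that the transition state would be early holds: this is an early transition state.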